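A forecaster was shown the structures of the two reacting molecules, the bonds that change, the level, the medium and the question. It could see no energy, no length, no bond order and no charge from the calculation. The reaction as drawn is `[CH2:8]=[O+:9][O-:5].CC(=O)N(C)[CH:4]=[CH2:1]>>CC(=O)N(C)[C@@H:4]1[CH2:8][O:9][O:5][CH2:1]1`.

As drawn, from left to right, this step is a 1,3-dipolar cycloaddition of a carbonyl oxide to an alkene.

Partner A is `[CH2:8]=[O+:9][O-:5]`, which bears O5, C8 and O9, and partner B is `[CH2:1]=[CH:4]N(C)C(C)=O`, which bears C1 and C4. Partner A is a chain of three atoms: C8 is a methylene end doubly bonded to O9, which has a formal positive charge, and O5 at the other end has a formal negative charge. Partner B has a double bond between C4 and C1. C1 is a terminal methylene, and C4 bears the amide nitrogen, which in turn carries a methyl group and an acetyl group. In the drawing, C8-C4 and O5-C1 form, C8-O9 drops to a single bond and C4-C1 drops to a single bond. The ring of the product has five atoms, three carbons and two adjacent oxygens, and the amide nitrogen stays outside it as a substituent. The formal charges of partner A are gone in the product.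

The forecaster mistook O5, the terminal oxygen of partner A, for a powerful electrophile, though in a carbonyl oxide that oxygen is the nucleophilic end and the carbon is the electrophilic one. It reasoned that the lone pair of the amide nitrogen should polarise the double bond of partner B and give C1 the largest share of nucleophilic character. The forecaster thought that C4 could bear positive charge. On its mistaken premise about O5, the forecaster judged the pairing of O5 with C1 and of C8 with C4 to be the charge-matched one, though O5 and C1 are in fact both nucleophilic ends. From that pairing the forecaster inferred that O5-C1 would run ahead of C8-C4 at the transition state. C8-C4 should lag and stay long, and O5-C1 should stand as the shorter of the two. The forecaster assumed that an electron-rich partner would lower the barrier of this addition below that of an ordinary alkene. It reasoned that a transition state reached over such a barrier should resemble the reactants. It concluded that the transition state would be early and that both forming bonds would stay long. The forecaster guessed a figure for the barrier and one for each forming bond.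

In the calculation the path runs through the exo transition state. The optimised structure has C8-C4 at 2.33 Å at the transition state; the forecast of 2.50 Å for C8-C4 was 0.17 Å too long. The oxygen-carbon contact comes next, with O5-C1 at 2.27 Å. The forecast of 2.08 Å for O5-C1 was 0.19 Å too short. The closed ring offers the reference values, C8-C4 at 1.55 Å at the product end of the path and O5-C1 at 1.42 Å.

How far have the bonds come in terms of their electrons? Bond orders are Wiberg bond orders in the IAO basis and charges are IAO charges, at B3LYP-D3(BJ)/def2-SVP. The bond order of C8-C4 at the transition state, 0.26, and that of O5-C1, 0.25, are about the same. Within the partners the saddle point has a C8-O9 bond order of 1.39 at the transition state and a C4-C1 bond order of 1.60. At the transition state, C8-C4 and O5-C1 are about equally far along. On average the two forming bonds stand at 26% of their change in bond order at the transition state; the blind forecast that the transition state would be early holds: the saddle point is early.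

Turning to the frontier orbitals, the gap from the HOMO of partner B to the LUMO of partner A at B3LYP-D3(BJ)/def2-SVP, 3.6 eV, is smaller than the gap from the HOMO of partner A to the LUMO of partner B at B3LYP-D3(BJ)/def2-SVP, 6.5 eV. Partner B has given up 0.08 e of charge at the transition state, and partner A has taken up 0.08 e of charge at the transition state.

The energies remain. Barriers are counted from the complex of the two partners; unless something else is named they are given in enthalpy, in the gas phase, at PBE0-D3(BJ)/def2-TZVP//B3LYP-D3(BJ)/def2-SVP. Reaching the saddle point costs each partner energy: the electronic distortion energy of partner A at B3LYP-D3(BJ)/def2-SVP in the gas phase, 5.7 kcal/mol, is larger than that of partner B, 4.5 kcal/mol. Against this stands an electronic interaction energy of -14.0 kcal/mol between the two distorted partners at the transition state at B3LYP-D3(BJ)/def2-SVP in the gas phase. Beyond the saddle point the path ends in the ring, with a reaction energy of -55.7 kcal/mol in enthalpy between the minima at the two ends of the path at PBE0-D3(BJ)/def2-TZVP//B3LYP-D3(BJ)/def2-SVP in the gas phase. The height of the pass itself depends on the method applied. On the geometries optimised at B3LYP-D3(BJ)/def2-SVP, the saddle point's and those of the minima on both sides, the barrier in enthalpy above the complex of the two partners in the gas phase comes to 4.3 kcal/mol at B3LYP-D3(BJ)/def2-SVP, 5.8 kcal/mol at B3LYP/6-31G(d), 3.2 kcal/mol at PBE0-D3(BJ)/def2-SVP, 5.4 kcal/mol at ωB97M-V/def2-TZVP and 3.9 kcal/mol at PBE0-D3(BJ)/def2-TZVP. The blind forecast of 4.0 kcal/mol for the barrier in enthalpy above the complex of the two partners at PBE0-D3(BJ)/def2-TZVP//B3LYP-D3(BJ)/def2-SVP in the gas phase was 0.1 kcal/mol too high, which counts as a hit.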